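A: The forecaster could see the structures and the bonds that change. It could see no energy, no length and no bond order from the calculation. The reaction as drawn is `O(CC(F)(F)F)[C@@](C(C)(C(/C=C/C=C(C)/C=C/C1C(C)(C)CCCC=1C)=C)C)([NH+:9]1CCCC1)[O-:8].[nH:3]1[c:1](cccc1)=[O:7]>>C1CC(C)(C(=C(C)C1)/C=C/C(C)=C/C=C/C(=C)C([C@@]([OH:8])([N:9]1CCCC1)OCC(F)(F)F)(C)C)C.[c:1]1([OH:7])[n:3]cccc1`.

B: What can be read off those structures?

A: In the reactant one carbon bears O8, N9, the trifluoroethoxy group and a quaternary carbon carrying the unsaturated chain. N9 belongs to the pyrrolidine ring, holds H9 and has a positive formal charge, while O8 has a negative one. The pyridone holds H3 on N3, and O7 is its carbonyl oxygen. Across the arrow, O8-H3 and H9-O7 form, while N9-H9 and N3-H3 break. In the product N9 carries no hydrogen and no charge, O8 is a hydroxyl oxygen, and the ring is a hydroxypyridine with the former H9 on O7. The drawing shows a proton relay via 2-pyridone which converts a zwitterionic tetrahedral adduct into the neutral one.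

B: What did the forecaster make of the reactant's two charges?

A: It reasoned that those separated charges would be poorly stabilised. It thought the negative oxygen a very strong base and the charged nitrogen a strong acid. The forecaster expected that neutralising the charges would release a great deal of energy. It concluded that the transition state would be very early in energy.

B: And the hydrogens?

A: The forecaster pictured O8 pulling H3 first. It reasoned that this pull would make O7 increasingly basic and that O7 would then draw H9 from N9. At the transition state H3 should be mostly on O8, and H9 should have moved only partly.

B: What kind of calculation tests that?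

A: OrbMol v2 (a neural network potential) supplied both energies and geometries. Barriers start from the starting minimum, as gas-phase electronic energy, unless noted; at the reactant end the molecules form one complex. The barrier is that of a single initial conformer.

B: How large is the barrier?

A: The calculation arrives at a barrier of 4.8 kcal/mol. The blind forecast of 2.0 kcal/mol for the barrier was 2.8 kcal/mol too low.

B: What do the bonds look like at the saddle point?

A: The bond orders are Wiberg's, from GFN2-xTB. The two bonds to H3 appear as O8-H3 with a bond order of 0.50 at the saddle point and N3-H3 with a bond order of 0.36. The two bonds to H9 appear as H9-O7 with a bond order of 0.17 and N9-H9 with a bond order of 0.72. The carbon-oxygen bond of the pyridone appears as O7-C1 with a bond order of 1.40.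

B: Now the lengths around H3.

A: On the pyridone side the reactant has an N3-H3 distance of 1.05 Å at the reactant end of the path, and the saddle point has N3-H3 measuring 1.35 Å in the transition state. The other bond to H3 appears there as O8-H3 measuring 1.15 Å in the transition state. The guess of 1.12 Å for O8-H3 came out 0.03 Å too short. The product has O8-H3 measuring 0.99 Å in the path's last minimum.

B: What about the oxygen that receives H9?

A: H9-O7 at the saddle point, 1.52 Å, is longer than O8-H3, 1.15 Å. The product has H9-O7 at 1.01 Å at the path's end.

B: That leaves the bond between N9 and H9.

A: The reactant has N9-H9 at 1.04 Å at the reactant end, and the saddle point has N9-H9 of length 1.09 Å at the transition state. The forecast of 1.18 Å for N9-H9 was 0.09 Å too long. The potential imitates ωB97M-V/def2-TZVPD. The energy of the saddle point was lowered by three tenths of a kcal/mol, a shift fitted to DFT on like steps.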